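`C/[N:7]=[CH:5]/[CH:1]=[C:3](/C(F)F)[O:4][C:2](C)=O`

The bonds to account for are N7-C2 and O4-C2, in this reaction as drawn: `C/[N:7]=[CH:5]/[CH:1]=[C:3](/C(F)F)[O:4][C:2](C)=O>>C[N:7](/[CH:5]=[CH:1]\[C:3](C(F)F)=[O:4])[C:2](C)=O`. As drawn, from left to right, this step is a 1,5-shift of an acyl group from oxygen to nitrogen. N7-C2 forms and O4-C2 breaks. The reactant is a neutral open chain: an imine whose nitrogen N7 carries a methyl group and is double-bonded to C5, joined through C5-C1 to an enol acetate. C3, on the drawn C1-C3 double bond, carries a difluoromethyl group and O4, and O4 carries the acetyl carbon C2, which also has a methyl group and a carbonyl oxygen. As drawn, C5 and O4 stand cis on that double bond. The product is an open chain too: N7 is an amide nitrogen with three carbons on it, the methyl carbon, C2 and C5, and C3 is a ketone carbon with O4 as its carbonyl oxygen, next to the difluoromethyl group. N7 and C3 stand cis on the C5-C1 double bond. In the drawing, N7-C5 drops to a single bond, C5-C1 rises to a double bond, C1-C3 drops to a single bond, and C3-O4 rises to a double bond. The barriers told here are electronic energies, all at B3LYP-D3(BJ)/def2-SVP; the geometries are those optimised in the gas phase, and a solvent model enters by single-point energies on them; the zero of every barrier is the reactant at its lowest located minimum. This step's barrier is 9.3 kcal/mol in the gas phase and 8.1 kcal/mol in a conductor-like polarizable continuum model of toluene; the shift with the change of medium is -1.2 kcal/mol. With 155 steps of this class counted, a median shift of -0.9 kcal/mol is found, and a span of -1.5 kcal/mol to -0.2 kcal/mol for eight of ten; this step, itself counted, lies within that span. As for a further step of this class, to get the barrier in the conductor-like model of toluene, take 0.9 kcal/mol off the one in the gas phase, the margin being 0.7 kcal/mol, the farthest that the span runs from its median; the margin is on the shift alone, not on how true the continuum model is; at 0.7 kcal/mol the margin is over half of the median's 0.9 kcal/mol: the rule says which way the barrier shifts rather than how far. This step's barrier by the rule is 9.3 kcal/mol less 0.9 kcal/mol, which is 8.4 kcal/mol; the calculation in the conductor-like model of toluene gives 8.1 kcal/mol, and that leaves 0.3 kcal/mol, inside the margin; without the 0.9 kcal/mol of the rule the gap is 1.2 kcal/mol.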